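The forecaster could see the structures of the two molecules, the bonds that change, the level of theory, the medium and the question asked, and it could see no number of the calculation. The reaction as drawn is `CC(=O)[N-:7][N+:2](C)=[CH2:6].CCOC(=O)[C:9]#[CH:4]>>CCOC(=O)[C:9]1=[CH:4][CH2:6][N:2](C)[N:7]1C(C)=O`. As drawn, from left to right, this step is a 1,3-dipolar cycloaddition of an azomethine imine to an alkyne. Partner A is `[CH2:6]=[N+:2](C)[N-:7]C(C)=O`, which bears N2, C6 and N7, and partner B is `[CH:4]#[C:9]C(=O)OCC`, which bears C4 and C9.

In partner A the methylated nitrogen N2 bears the formal positive charge and stands between two ends: the methylene carbon C6, joined to N2 by a double bond, and N7, which bears the formal negative charge and an acetyl group. In partner B a triple bond joins C4 and C9. C4 is the terminal carbon and bears a hydrogen, and C9 bears the ethyl ester group. Two bonds form, C6-C4 and N7-C9. As drawn, C6-N2 drops to a single bond, and the triple bond C4-C9 becomes a double bond. The product as drawn holds a five-membered ring with two adjacent nitrogen atoms.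

The forecaster reasoned that the ester group on C9 would polarise the triple bond and make C4 the more electrophilic end. It argued that the acetyl group on N7 would draw the negative charge into its carbonyl and temper that end, while C6 should remain an electron-rich methylene carbon, a view of C6 that is probably mistaken, since in an azomethine imine the carbon is the electrophilic end and the terminal nitrogen the nucleophilic one. On the forecaster's premise, C6-C4 should be the more advanced of the two new bonds at the transition state, and N7-C9 should lag and stay noticeably longer. The forecaster judged that turning a charge-separated dipole and a pi system into two sigma bonds and a neutral ring should release a great deal of free energy. The forming bonds should then still be long, and the transition state should be early. The forecaster expected the loss of translational and rotational freedom to add to the barrier on a free-energy scale counted from the separated molecules. It guessed a figure for each forming bond and for that barrier.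

In the calculation the path passes through a saddle point with a single imaginary frequency of 321i cm-1. The optimised structure has C6-C4 measuring 2.18 Å at the transition state. The forecast of 2.15 Å for C6-C4 turned out 0.03 Å too short, which counts as a hit. At the nitrogen end stands N7-C9 measuring 2.48 Å, and the forecast of 2.50 Å for N7-C9 turned out 0.02 Å too long, which counts as a hit. The path ends with C6-C4 measuring 1.51 Å at the product end of the path and N7-C9 measuring 1.41 Å.

The next question is how far the bonding has changed at the saddle point. By bond order is meant the Wiberg bond order in the IAO basis, by charge the IAO charge, at B3LYP-D3(BJ)/def2-SVP. The two forming bonds appear as C6-C4 with a bond order of 0.32 at the transition state and N7-C9 with a bond order of 0.17. Beside them stand C6-N2 with a bond order of 1.42 and C4-C9 with a bond order of 2.53. Expressed as progress, C6-C4 has covered 32% of the way to its product bond order, and N7-C9 has covered 16% of the way to its product bond order. On average the two forming bonds stand at 24% of their change in bond order. The blind forecast that the transition state would be early holds: this is an early transition state. Along the path the bonds change in one stage. Along the path N7-C9 lags behind C6-C4, and in the motion across the saddle point, of the stretching of the two forming bonds in the imaginary mode, C6-C4 makes up 88%. Between the partners, partner A has given up 0.10 e of charge at the transition state, and partner B has taken up 0.10 e of charge at the transition state.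

Energies come next. Unless something else is named, barriers are counted from the separated molecules and given in free energy (low modes after Grimme, 1 atm), in the gas phase, at ωB97M-V/def2-TZVP//B3LYP-D3(BJ)/def2-SVP. Among the frontier orbitals, partner A offers the HOMO of partner A at -6.0 eV at B3LYP-D3(BJ)/def2-SVP and partner B offers the LUMO of partner B at -1.4 eV at B3LYP-D3(BJ)/def2-SVP. The gap from the HOMO of partner B to the LUMO of partner A at B3LYP-D3(BJ)/def2-SVP, 6.1 eV, is larger than the gap from the HOMO of partner A to the LUMO of partner B at B3LYP-D3(BJ)/def2-SVP, 4.7 eV. Reshaping the partners is the next item in the account of the saddle point, and the electronic distortion energy of partner B at B3LYP-D3(BJ)/def2-SVP in the gas phase, 7.2 kcal/mol, is smaller than that of partner A, 11.5 kcal/mol. Against this cost stands an electronic interaction energy of -16.5 kcal/mol between the two distorted partners at the transition state at B3LYP-D3(BJ)/def2-SVP in the gas phase. The 11.5 kcal/mol of electronic energy to distort partner A, the 7.2 kcal/mol of electronic energy to distort partner B and the electronic interaction energy of -16.5 kcal/mol between them add up to the barrier of 2.2 kcal/mol in electronic energy above the separated molecules at B3LYP-D3(BJ)/def2-SVP in the gas phase. The whole step, from reactants to the ring, has a reaction energy of -48.2 kcal/mol in free energy (low modes after Grimme, 1 atm) between the separate, relaxed molecules of the two sides at ωB97M-V/def2-TZVP//B3LYP-D3(BJ)/def2-SVP in the gas phase. The climb that the two partners face is a 23.5 kcal/mol barrier in free energy (low modes after Grimme, 1 atm) above the separated molecules at ωB97M-V/def2-TZVP//B3LYP-D3(BJ)/def2-SVP in the gas phase. The blind forecast of 24.0 kcal/mol for the barrier in free energy (low modes after Grimme, 1 atm) above the separated molecules at ωB97M-V/def2-TZVP//B3LYP-D3(BJ)/def2-SVP in the gas phase turned out 0.5 kcal/mol too high, which counts as a hit.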